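In `C[SiH:8](C)[CH2:4]/[CH:6]=[CH:7]/c1ccc(F)cc1>>C[SiH:8](C)[C@@H:7](c1ccc(F)cc1)[CH:6]=[CH2:4]`, the bond Si8-C7 has to form and the bond Si8-C4 has to break. The silicon atom carries two methyl groups and a hydrogen on both sides of the arrow, and C7 carries the fluorophenyl ring on both sides. The double bond changes place as well: C6-C7 drops to a single bond and C4-C6 rises to a double bond.

The step drawn here, read from left to right, is a 1,3-silyl shift of an allylsilane.

The silicon atom leaves one end of the three-carbon unit and arrives at the other end, with nothing added to the molecule and nothing lost from it. How high is the saddle point between the two structures, and what energy separates the two sides of the step?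

The saddle point and the minima on both sides were optimised at B3LYP-D3(BJ)/def2-SVP in the gas phase. The level is B3LYP-D3(BJ)/def2-SVP in the gas phase and the energies are given in electronic energy, unless something else is named; a barrier is counted from the reactant at its lowest located minimum. From the reactant to the saddle point, the calculation finds a barrier in electronic energy above the reactant at its lowest located minimum at B3LYP-D3(BJ)/def2-SVP in the gas phase that comes to 48.6 kcal/mol. For the step as a whole, it has a reaction energy of 5.6 kcal/mol in electronic energy between the separate, relaxed molecules of the two sides at B3LYP-D3(BJ)/def2-SVP in the gas phase.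

Does the number belong to that level alone? Each further level is a single point on the optimised structures, and each has to be read on its own.

What does B3LYP-D3(BJ)/def2-TZVP give? This single point yields a barrier in electronic energy above the reactant at its lowest located minimum at B3LYP-D3(BJ)/def2-TZVP//B3LYP-D3(BJ)/def2-SVP in the gas phase that comes to 47.5 kcal/mol. For the two sides of the step, it yields a reaction energy of 5.0 kcal/mol in electronic energy between the separate, relaxed molecules of the two sides at B3LYP-D3(BJ)/def2-TZVP//B3LYP-D3(BJ)/def2-SVP in the gas phase. Going from B3LYP-D3(BJ)/def2-SVP to B3LYP-D3(BJ)/def2-TZVP//B3LYP-D3(BJ)/def2-SVP, in electronic energy in the gas phase, lowers the barrier, counted from the reactant at its lowest located minimum, by 1.1 kcal/mol.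

Next comes a level with another name: what does M06-2X/6-31G(d) give on the same optimised structures? The saddle point now carries a barrier in electronic energy above the reactant at its lowest located minimum at M06-2X/6-31G(d)//B3LYP-D3(BJ)/def2-SVP in the gas phase that comes to 48.5 kcal/mol. The step as a whole carries a reaction energy of 4.8 kcal/mol in electronic energy between the separate, relaxed molecules of the two sides at M06-2X/6-31G(d)//B3LYP-D3(BJ)/def2-SVP in the gas phase. Going from B3LYP-D3(BJ)/def2-SVP to M06-2X/6-31G(d)//B3LYP-D3(BJ)/def2-SVP, in electronic energy in the gas phase, moves the barrier, counted from the reactant at its lowest located minimum, by 0.0 kcal/mol, which counts as about the same.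

One question remains: what does M06-2X/6-311+G(d,p), the last of the four levels, give? The saddle point comes out with a barrier in electronic energy above the reactant at its lowest located minimum at M06-2X/6-311+G(d,p)//B3LYP-D3(BJ)/def2-SVP in the gas phase that comes to 47.6 kcal/mol. The two sides of the step stand at a reaction energy of 3.7 kcal/mol in electronic energy between the separate, relaxed molecules of the two sides at M06-2X/6-311+G(d,p)//B3LYP-D3(BJ)/def2-SVP in the gas phase.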